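`C=[C:7]([CH:5]=O)/[C:9](N)=[CH:1]\N`

Two bonds define this step: C5-C1 forms and C7-C5 breaks. In the reactant `C=[C:7]([CH:5]=O)/[C:9](N)=[CH:1]\N` the formyl carbon C5 is attached to C7, which also carries a terminal methylene group and is joined to C9. C9 bears an amino group and is doubly bonded to C1, itself the bearer of the second amino group. In the product `C=[C:7]=[C:9](N)[CH:1](N)[CH:5]=O` the formyl group stands on C1. The drawn structures show two further changes. C9-C1 drops to a single bond, and C9-C7 rises to a double bond, so that C7 becomes the central carbon of an allene unit. The formyl group thus passes from one end of the C7, C9, C1 chain to the other, and at the saddle point the reacting atoms C5, C7, C9 and C1 form a ring of four atoms.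

The case is taken up here for a narrow purpose. The stationary points were located once, and other levels were then applied to them as single points. How high is the barrier for this formyl shift at the level of the geometries? What do the other two levels give for it? What is shown concerns this one saddle point alone. As to conventions, the level is B3LYP-D3(BJ)/def2-SVP in the gas phase and the energies are given in electronic energy, unless something else is named; a barrier is counted from the minimum at the reactant end of the path.

For the barrier of the formyl transfer, with the saddle point and the minima on both sides kept as optimised at B3LYP-D3(BJ)/def2-SVP, the barrier in electronic energy above the minimum at the reactant end of the path in the gas phase comes to 62.2 kcal/mol at B3LYP-D3(BJ)/def2-SVP, 59.7 kcal/mol at M06-2X/def2-TZVP and 59.9 kcal/mol at ωB97M-V/def2-TZVP.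

The energy of the allene product relative to the starting dienamine is a separate matter. The geometry's own level yields a reaction energy of 20.7 kcal/mol in electronic energy between the minima at the two ends of the path at B3LYP-D3(BJ)/def2-SVP in the gas phase. The first single-point treatment leads to a reaction energy of 17.0 kcal/mol in electronic energy between the minima at the two ends of the path at M06-2X/def2-TZVP//B3LYP-D3(BJ)/def2-SVP in the gas phase. The second provides a reaction energy of 16.8 kcal/mol in electronic energy between the minima at the two ends of the path at ωB97M-V/def2-TZVP//B3LYP-D3(BJ)/def2-SVP in the gas phase.

There remain the shifts of the barrier against the level of the geometries, taken in the same order. For the first, in electronic energy in the gas phase, the change from B3LYP-D3(BJ)/def2-SVP to M06-2X/def2-TZVP//B3LYP-D3(BJ)/def2-SVP lowers the barrier, counted from the minimum at the reactant end of the path, by 2.5 kcal/mol. For the second, in electronic energy in the gas phase, the change from B3LYP-D3(BJ)/def2-SVP to ωB97M-V/def2-TZVP//B3LYP-D3(BJ)/def2-SVP lowers the barrier, counted from the minimum at the reactant end of the path, by 2.3 kcal/mol.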